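What happens to the atoms when this diazo ketone meets this alkene?

Let us take it slowly, and start with the groups at the atoms that react in `CC(=O)[CH:7]=[N+:5]=[N-:8].NC(=O)[CH:2]=[CH2:1]>>CC(=O)[C@@H:7]1[N:5]=[N:8][CH2:1][C@H:2]1C(N)=O`. In the diazo ketone `CC(=O)[CH:7]=[N+:5]=[N-:8]`, C7 carries one hydrogen and an acetyl group, whose carbonyl carbon is bonded directly to C7. C7 is also double-bonded to N5, and N5 is double-bonded to N8, the terminal nitrogen of the chain. As drawn, N5 bears a formal positive charge and N8 a formal negative charge, and the molecule as a whole is neutral. In the alkene `[CH2:1]=[CH:2]C(N)=O`, a double bond joins C1 and C2. C1 is a methylene end with two hydrogens and no other group. C2 carries one hydrogen and a primary amide group, bonded through its carbonyl carbon.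

The step drawn here, read from left to right, is a 1,3-dipolar cycloaddition of a diazo compound to an alkene.

Now read across the arrow. Each end of the chain C7, N5, N8 meets one end of the alkene: the carbon with the acetyl group meets the carbon with the amide group, and the terminal nitrogen meets the methylene end. Two bonds form: C7-C2 and N8-C1. C7-N5 drops to a single bond, and C2-C1 drops to a single bond. N5 and N8 are drawn with a double bond on both sides of the arrow. The acetyl group and the amide group keep all their own bonds. What is new in the product `CC(=O)[C@@H:7]1[N:5]=[N:8][CH2:1][C@H:2]1C(N)=O` is a five-membered ring of C7, N5, N8, C1 and C2, with no formal charges. C7 now bears the acetyl group and C2 the amide group, each with its one hydrogen, and both are stereocentres as drawn, while C1 is a ring methylene bonded to N8.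

Both barriers count from the separated molecules, at B3LYP-D3(BJ)/def2-SVP in the gas phase, with geometries and harmonic frequencies of that level; in this class two molecules meet at the saddle point.

The energy that vibrations keep at absolute zero, the zero-point energy, differs between starting point and saddle point: that difference is added.

The barrier goes from 9.2 kcal/mol in electronic energy to 11.2 kcal/mol with zero-point energy: by +2.0 kcal/mol.

641 reactions of the class are counted: their median correction is +1.6 kcal/mol, and four of five run from +1.2 kcal/mol to +2.0 kcal/mol.

A margin of 0.4 kcal/mol around the electronic barrier plus 1.6 kcal/mol took in at least four in five of these reactions: keep it for a further reaction.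

Here: 10.8 kcal/mol by the sum, 11.2 kcal/mol by the calculation: 0.4 kcal/mol apart, inside the margin.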